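Both sides of this step keep the butanone thiosemicarbazone tail, with an allyl group beside it on the same nitrogen, and that whole stretch just rides along. Here is the step: `[CoH:4]<-1(<-[C-]#[O+])(<-[C-]#[O+])(<-[CH2:3]=[CH:2]1CN(C(=S)N/N=C(/C)CC)CC=C)<-[P:5](C)(c1ccccc1)C>>[Co:4](<-[C-]#[O+])([C@H:2]([CH3:3])CN(C(N/N=C(\CC)C)=S)CC=C)(<-[P:5](c1ccccc1)(C)C)<-[C-]#[O+]`. The change drawn is an insertion of an alkene into a cobalt-hydrogen bond that gives the branched alkyl. An arrow marks a ligand atom that lends electrons to the metal, and neighbouring carbons with arrows are held side-on as one unit. At the start Co4 carries dimethylphenylphosphine and two carbon monoxide ligands. Co4 also holds the hydride H4 and the alkene C2-C3, whose C2 carries the aminomethyl chain. After the step, C3 is a methyl carbon and C2 is a stereocentre bonded to Co4, bearing that methyl group and the chain. The source of coordinates and energies is OrbMol v2 (a neural network potential); OrbMol v2 imitates ωB97M-V/def2-TZVPD, and a small network trained at this level on like steps corrected geometries and energies alike. All three points were calculated as singlets.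

The forecaster was given the drawing, the kind of step, the method and a note on the starting form, but no number. The forecaster read the metal as a saturated centre, with H4 and the phosphine on the axis and the alkene and carbonyls around the equator. It reasoned that the alkene lay crosswise to Co4-H4 and had to twist about its axis to the metal before C3 could reach H4, at a cost in back-donation that the carbonyls already competed for. It judged that the donating phosphine opposite H4 made the hydride electron-rich and mobile, though the same phosphine strengthened back-donation to the alkene and made it hold on harder. Hydrogen's spherical orbital bonds in several directions at once, it reasoned, and on that ground it settled on a moderate barrier. For the product the forecaster pictured an electron-poor alkyl that had lost the alkene's donation, with the new carbon-hydrogen bond paying for much of that loss, the secondary alkyl crowded by its aminomethyl branch beside the phosphine, and a weak agostic contact recovering only a little, and it called the step mildly uphill. It expected a somewhat late but still hydride-like saddle point, with Co4-H4 stretched only a little while the metal kept contact with the migrating hydrogen.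

Now for what came out. At the start the alkene lies across the line from Co4 to H4, so its turn is part of the climb. At the start P5 stands opposite H4 on Co4, and at the end it stands beside H4. Gas-phase electronic energy is meant, measured from the starting minimum. The path crosses a saddle point 6.3 kcal/mol above the start. A single initial conformer stands behind the barrier. The step ends 1.2 kcal/mol below its start. How did the energy calls hold up? The guess for the barrier, 13.0 kcal/mol, lay 6.7 kcal/mol too high. The guess for the end minus the start, 4.0 kcal/mol, turned out 5.2 kcal/mol too high. Zero-point energy is left out of the electronic energies, while a hydrogen moves in this step.

Then the atoms. C3-H4 forms while Co4-H4 and Co4-C3 turn into an agostic contact. Follow the migrating hydrogen first. Co4-H4 goes from 1.46 Å in the starting form to 1.49 Å at the top of the barrier and to 1.75 Å in the final form. On Co4-H4 at the saddle the forecaster named 1.52 Å, which is 0.03 Å too long. Then its new partner. At the top of the barrier C3-H4 is 1.69 Å, in the final form 1.17 Å. The guess of 1.70 Å for C3-H4 at the transition state proved 0.01 Å too long. Now the alkene carbons. In the starting form Co4-C3 is 2.07 Å, at the top of the barrier 2.13 Å, in the final form 2.21 Å. At the top of the barrier Co4-C2 is 2.09 Å, in the final form 1.95 Å. In the starting form C2-C3 is 1.39 Å, at the top of the barrier 1.40 Å, in the final form 1.50 Å. Angles worth writing down: at the top of the barrier the angle C2-Co4-H4 comes to 89°, and the angle Co4-H4-C3 is 84° at the top of the barrier. The drawing leaves it out, but at the end H4 and C3 are still held by Co4, an agostic contact. Last notes for the margin. One arrangement of the ligands was computed. No other reactive group of the molecule was examined. This is a single step of the cycle, from a complex treated as already formed.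

The drawing fixed which carbon ends on cobalt, and the calculation did not choose it.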